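`[Ni:1]([Cl:2])(<-[C:4]1N(C(C)=C(C)N1C)C)[CH2:5][CH2:6]c1c2c(N)ncnc2n(c1)[C@@H]1O[C@]([C@@](C)(O)[C@]1(O)C)(C)CO`

Cl2 and the carbene on C4 stay on Ni1 on both sides of this step, and the fused ring system, with its amino group and sugar ring, comes along untouched. Here is the step: `[Ni:1]([Cl:2])(<-[C:4]1N(C(C)=C(C)N1C)C)[CH2:5][CH2:6]c1c2c(N)ncnc2n(c1)[C@@H]1O[C@]([C@@](C)(O)[C@]1(O)C)(C)CO>>[NiH:1]<-1(<-[C:4]2N(C(C)=C(N2C)C)C)([Cl:2])<-[CH2:5]=[CH:6]1c1cn(c2c1c(N)ncn2)[C@H]1[C@@](C)([C@](O)([C@](C)(O1)CO)C)O`

As drawn, the step is a beta-hydride elimination at nickel. By the drawing, Ni1-H6 forms, and C6-H6 breaks; C6 joins Ni1 as part of the bound alkene. Reading the picture, an arrow in the drawing shows a ligand atom that lends electrons to the metal, and arrows from neighbouring carbons stand together for one side-on hold. Both geometries and energies come from the neural network potential OrbMol v2. The ligands on Ni1 at the start include a tetramethyl imidazolylidene carbene and chloride. The remaining group on Ni1 is the chain C5-C6, and C6 carries the fused ring system. The drawing leaves it out, but at the start H6 and C6 are already held by Ni1, an agostic contact. On Ni1, C5 lies opposite C4 at the start and the former H6 opposite Cl2 at the end, and no rearranged form was calculated.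

The forecaster was given the structures, the type of step, the method and a remark on the start, but no number. The forecaster judged the start well prepared: with H6 and C6 both touching Ni1, the carbon-hydrogen bond already donated into the empty site of a neutral, electron-poor divalent nickel, and what remained was mainly moving H6 from C6 to Ni1. It took the strong donor C4 across from C5 as weakening the alkyl bond, and it saw chloride as a weak partner across from the incoming hydride, a comfortable place for it. It pictured the alkene relieving the poor alkyl-carbene pairing, and all of this pointed to a low barrier. It also counted on the fused heteroaromatic ring to stabilise positive character building at C6 and to conjugate with the new double bond, while the bulk of that ring and the methyl groups of the carbene seemed to matter little, the sugar lying far away. Still, it weighed a carbon-hydrogen bond and a nickel-carbon sigma bond against a nickel-hydrogen bond and a weaker alkene pi interaction, with the agostic stabilisation lost as well, and it settled on an end slightly uphill, with the saddle point somewhat above that. It placed the nickel-hydrogen distance at the saddle point near its final value, reasoning that the hydrogen was already largely bound to the metal.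

Okay, now for what the calculation found, distances first. C6-H6 is 1.24 Å at the start, and at the start Ni1-C6 measures 2.11 Å. Ni1-H6 is 1.60 Å at the start, 1.45 Å at the saddle and 1.45 Å at the end. On Ni1-H6 at the saddle point the forecaster named 1.50 Å, which is 0.05 Å too long. The saddle-point length of C6-H6 is left out, as the method fixes it less well. Note to self: track the chain alongside H6. C5-C6 is 1.47 Å at the start, 1.40 Å in the transition structure and 1.36 Å at the end. At the start Ni1-C5 is 1.89 Å, at the saddle point 1.99 Å. Then the two ligands that stay. Ni1-C4 moves from 1.95 Å at the start to 1.92 Å at the saddle and to 1.88 Å at the end. At the saddle point Ni1-Cl2 is 2.23 Å; it is 2.17 Å at the start and 2.26 Å at the end.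

Energies next. OrbMol v2 approximates ωB97M-V/def2-TZVPD; a small network taught at this level on like steps corrected the electronic energies. The complex was taken as a singlet throughout. Gas-phase electronic energy is meant, measured from the first minimum. The path from there takes a climb of 3.1 kcal/mol to the saddle point. The path was followed from a single initial conformer. The guess for the barrier, 7.0 kcal/mol, was 3.9 kcal/mol too high. The end lies 6.6 kcal/mol below the start. On end minus start the forecaster said 4.0 kcal/mol, which is 10.6 kcal/mol too high. Zero-point energy is left out of the electronic energies, while a hydrogen moves in this step.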